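Bonds to make and break in `C[C-:3](O)[NH+:7]=[CH2:6].O[CH3:5]>>C[C:3](O)([NH:7][CH3:6])[CH2:5]O`: C3-C5 and C6-H5 form, C5-H5 breaks. The class of this step gathers steps that start from two molecules, drawn from a public data set and recomputed alike, in each of which, as here, a carbon-carbon bond forms, a carbon-hydrogen bond forms, a carbon-hydrogen bond breaks and a carbon-nitrogen double bond becomes a single bond. Of a structure only the changing bonds, and which of them have an atom in common, decide on membership; 10 non-hydrogen atoms is the largest member's size.

Note to self, partner by partner. The first molecule carries both formal charges on neighbouring atoms: the negative one on C3, the positive one on N7. C3 bears a methyl group and a hydroxyl group besides N7. N7 bears one hydrogen, and the carbon-nitrogen double bond as drawn runs from N7 to C6, a methylene end. The second molecule is methanol, whose carbon C5 holds the hydroxyl group and three hydrogens, H5 among them. Watch the links between the changing bonds: C5 is common to C3-C5 and C5-H5, and H5 is common to C5-H5 and C6-H5. H5 leaves C5 and bonds to C6, and C5 bonds to C3. The product is neutral, with C3-C5 and C6-H5 as its new bonds. C3 now bears methyl, hydroxyl, N7 and the hydroxymethyl group built on C5, while C6 has become a methyl group on N7, joined by a single bond to a nitrogen with one hydrogen.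

The geometries come from B3LYP-D3(BJ)/def2-SVP; the barriers, electronic energies in the gas phase, count from the separated molecules. From M06-2X/def2-TZVP to ωB97M-V/def2-TZVP this step's barrier goes from 20.5 kcal/mol to 18.9 kcal/mol: by -1.6 kcal/mol. The class's own record, 78 steps computed alike: a median move of -1.2 kcal/mol, eight of ten from -1.8 kcal/mol to -0.5 kcal/mol: this step lies inside that span. For a next step of this class computed alike, add the class's median to its barrier at M06-2X/def2-TZVP and allow 0.7 kcal/mol either way for the barrier at ωB97M-V/def2-TZVP: the sum lay that near in eight of ten or more of the steps counted. Taken as it is, this step's barrier at M06-2X/def2-TZVP misses the one at ωB97M-V/def2-TZVP by 1.6 kcal/mol; the sum with the median, 19.3 kcal/mol, is 0.4 kcal/mol off, within the allowance. This step is one of the 78 steps counted.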